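How high is the barrier to turning one aromatic ring past the other in this substituted pyridine? The drawing sets the terms: `C1[CH2:8][c:1]2[c:3]([c:4](c(N)nc2CCC1)[C:2]#N)-[c:7]1[s:9]cc[c:6]1[CH3:5]`. The energies and geometries were obtained with OrbMol v2 (a neural network potential). The pyridine carries an amino group and a cyano group and has a seven-membered ring fused to it, and the moving part is the bond C7-C3, which joins it to a thiophene. What happens here is the passage of two linked aromatic rings through one plane. Around C7-C3, C6 bears a methyl group, S9 is bare, C4 bears a cyano group and C1 belongs to a fused ring. At the transition state C6 faces C1 and S9 faces C4. A second flat form, C6 beside C4, was left out.

The forecast began from the drawing alone. The forecaster counted the methyl group, the cyano group, the ring methylene and the large sulfur around the bond, and judged that the rings stood almost at right angles, with conjugation too weak to pay for any flattening. In the flat passage the forecaster took the worst contact to be the methyl group on C6 against the methylene on C1, saturated carbons with interlocking hydrogens, and reasoned that the seven-membered ring buttressed that methylene against bending away. The meeting of S9 with the cyano carbon seemed much milder, the cyano group being slim and the sulfur perhaps slightly attracted to it. Relief was then sought in the five-membered ring, whose wider outer angles splayed the methyl group away, and in a stretched central bond, bent rings and a saddle point left somewhat twisted. On those grounds the forecaster placed the barrier below that of a comparable biaryl built from six-membered rings.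

Energies are gas-phase electronic energy, measured from the starting form. The calculation locates a saddle point 28.0 kcal/mol above the start. The path was followed from one initial conformer. The guess of 16.5 kcal/mol for the barrier turned out 11.5 kcal/mol too low. The end lies at 0.8 kcal/mol against the start, which counts as level. The twist of one ring against the other is about 65° before the turn, 9° in the transition structure and about 80° after the turn. On the twist at the start the forecaster gave 80°, which is about 15° too wide. The torsion angle C6-C7-C3-C4 measures 180° in the transition state. On one side, the contact joins H5 of the methyl group on C6 to H8 of the methylene on C1. At the transition state, where C6 meets C1, H5···H8 is down to 1.86 Å. On the other side, the partner of the sulfur is C2, the cyano carbon bonded to C4. Where S9 passes C4, S9···C2 closes to 2.72 Å at the saddle. C7-C3 moves from 1.48 Å before the turn to 1.50 Å in the transition state and to 1.48 Å after the turn. At the saddle point the angle C7-C3-C1 comes to 126°; it is 122° before the turn and 122° after the turn. The potential approximates ωB97M-V/def2-TZVPD.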